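`[Cl:9][C:6][Cl:7].[CH:2]#[CH:5]>>[Cl:9][C:6]1([Cl:7])[CH:2]=[CH:5]1`

`[Cl:9][C:6][Cl:7].COC[C:5]#[CH:2]>>COC[C:5]1=[CH:2][C:6]1([Cl:9])[Cl:7]`

One class holds both reactions shown: taken from left to right as drawn, either one is an addition of a singlet carbene to an alkyne (a cyclopropene forms).

In both reactions the left-hand side holds the same carbene, `[Cl:9][C:6][Cl:7]`, with C6 bearing Cl7 and Cl9, and an alkyne with the triple bond C2-C5. In the hydrogen member that alkyne is `[CH:2]#[CH:5]`; in the methoxymethyl member it is `[CH:2]#[C:5]COC`. The right-hand side is one molecule in each case: `[Cl:9][C:6]1([Cl:7])[CH:2]=[CH:5]1` for the hydrogen member, `COC[C:5]1=[CH:2][C:6]1([Cl:9])[Cl:7]` for the methoxymethyl member. Each of these has a ring of three carbon atoms. Two bonds are new on the right-hand side, C6-C2 and C6-C5, and C2-C5 is a double bond there. No bond is gone as drawn. The one changed group stands on C5: a hydrogen atom in the hydrogen member, a methoxymethyl group in the methoxymethyl member. On both sides of the reaction it sits directly on an atom whose bonds change.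

Reaction energies are ranked with their signs, the more negative being the lower, and not ranked at 1.0 kcal/mol or less apart; for both members the reaction energy is taken between the separate, relaxed molecules of the two sides, right-hand side less left-hand side; only the kind of energy changes; level and medium stay B3LYP-D3(BJ)/def2-SVP and the gas phase; the four numbers rest on the structures optimised at B3LYP-D3(BJ)/def2-SVP, on which the harmonic frequencies are computed at the same level; in the free energies the temperature is 298.15 K and each molecule is an ideal gas at 1 atm; a product that is one molecule has less free motion than the two reactants had, and only the free energy counts that loss of entropy.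

Taken in electronic energy, the reaction energy is -69.8 kcal/mol in the hydrogen member's case and -72.5 kcal/mol in the methoxymethyl member's; the methoxymethyl member's reaction energy is the lower of the two, by 2.7 kcal/mol.

For the reaction energy in free energy the calculation returns -55.5 kcal/mol for the hydrogen member and -56.9 kcal/mol for the methoxymethyl member: a difference of 1.4 kcal/mol, and the methoxymethyl member lies lower.

Run the methoxymethyl member's reaction forwards and the hydrogen member's backwards, on paper: the energy of that exchange is the methoxymethyl member's reaction energy less the hydrogen member's.

The hydrogen member's reaction energy shifts by +14.3 kcal/mol between electronic energy and free energy; the methoxymethyl member's shifts by +15.6 kcal/mol: the difference goes from -2.7 kcal/mol to -1.4 kcal/mol, a change of 1.3 kcal/mol.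

For 177 pairs from 135 reactions of the class, a reaction energy shifts by 15.8 kcal/mol in the median, a difference by 0.5 kcal/mol (sizes only); eight in ten differences change by 1.0 kcal/mol at most; a lower member can be named in electronic energy in 79 pairs: in free energy the same member is lower in 53, the other in none, and the call is too close in 26; this pair was itself counted.

For a pair of the class that was not counted, take the difference as it stands in electronic energy and use that value in free energy: eight pairs out of ten stay within 1.0 kcal/mol; the lower member stays the lower in 53 of 79 pairs that can be ranked; the 0.5 kcal/mol of a difference compares with 15.8 kcal/mol for a reaction energy on its own: at least double; the accuracy of the harmonic treatment is not what these counts test.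

The rule, applied to this pair, misses by 1.3 kcal/mol, outside the 1.0 kcal/mol allowed; the methoxymethyl member stays the lower member, in electronic energy and in free energy.

How often such an estimate holds was counted on some computed cases of the class; for further cases it may hold less often.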